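We begin on the left of the board with `CCOC(=O)C1=C(C)N=C(C)/[C:3](=C(/O)OCC)[C@H]1[c:9]1c(C)o[n:6][c:2]1-[c:5]1[c:4]([Cl:8])ccc[cH:7]1`, compound P. We start at the ethyl ester and step onto a six-membered ring that holds a single nitrogen and a pair of methyl groups. We pass C3, with its enol carrying an ethoxy group, and arrive at the ring carbon attached to C9. C9 belongs to an isoxazole that also carries a methyl group and a ring oxygen, and its neighbour C2 holds the moving bond, C2-C5, out to a benzene ring.

Beside it we draw `N#Cc1ccc2c(n1)[n:17](C1C[CH2:19]1)[c:10](-[c:15]1[cH:11]ncn[c:12]1[CH:16](F)[F:20])[n:13]2`, compound Q. We start at the cyano group on a pyridine, walk around that ring and cross into the fused imidazole. We pass the cyclopropyl ring on N17 and reach C10, where C15-C10 leads out to a pyrimidine carrying a difluoromethyl group.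

In each the step is the passage of two joined aromatic rings through one plane. In both drawings the moving bond joins a five-membered ring to a six-membered ring, and each ring offers a flanking atom on either side of that bond. The drawings part at the rings themselves. In compound P the five-membered ring is the isoxazole, with a ring nitrogen on one flank only, and the partner is a benzene. In compound Q the five-membered ring is the imidazole, with nitrogen on both flanks, and the partner is a pyrimidine.

Energies and coordinates rest on a neural network potential named OrbMol v2. We take compound P first and list the flanking atoms. Around C2-C5 of compound P, C4 bears a chlorine, C7 bears a hydrogen, C9 bears a branched alkyl carbon and N6 is bare. Which atoms pass which? Going through the plane brings C9 of compound P past C7 and N6 past C4. We trace the turn on the board, ring against ring. The twist of one ring against the other of compound P moves from about 85° through 5° at the saddle point to about 85°, and the dihedral angle C9-C2-C5-C4 of compound P is 175° in the transition structure. At the transition state, where C9 of compound P meets C7, C3···H7 is down to 2.39 Å, and at the saddle point, where N6 of compound P meets C4, N6···Cl8 is down to 2.87 Å. C2-C5 of compound P is 1.48 Å at all three points, and the angle C2-C5-C4 of compound P is 122° in the first minimum, 126° at the saddle point and 122° in the second minimum. Now we move from geometry to energy. Gas-phase electronic energy is meant, counted from the starting minimum. We climb to a saddle point 12.3 kcal/mol above the start for compound P. Each barrier comes from one starting conformer only. The end minus the start of compound P comes to 0.7 kcal/mol, and the two count as level.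

We turn to compound Q and read it in the same order. Around C15-C10 of compound Q, C11 bears a hydrogen, C12 bears a branched alkyl carbon, N13 is bare and N17 bears a branched alkyl carbon. In the flat form of compound Q C12 lines up with N13, and C11 with N17. The twist of one ring against the other of compound Q moves from about 55° through 7° at the transition state to about 75°, and the dihedral angle C12-C15-C10-N17 of compound Q is -171° at the transition state. Where C12 of compound Q passes N13, the nearest approach is H16···N13 at 2.29 Å, and at the transition state, where C11 of compound Q meets N17, H11···H19 is down to 2.29 Å. C15-C10 of compound Q goes from 1.47 Å in the first minimum to 1.48 Å at the saddle point and to 1.48 Å in the second minimum, and the angle C15-C10-N13 of compound Q moves from 123° through 121° at the transition state to 123°. The group joined through C12-C16 of compound Q turns as well, and the torsion angle C15-C12-C16-F20 of compound Q is 71° in the transition structure. On the energy side we write down a climb of 6.9 kcal/mol to the saddle point for compound Q and a barrier of 5.1 kcal/mol for the way back of compound Q. The step of compound Q ends 1.8 kcal/mol above its start. The potential mimics ωB97M-V with def2-TZVPD. We also mark the edge of this map on the board. A single saddle point was computed for each molecule, and more may exist. Now we set the pair side by side. From compound Q to compound P the barrier goes up by 5.4 kcal/mol. We write one last line under the comparison. These are different molecules, so a gap in barrier need not come from the axis alone.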